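Which bonds have to be made and broken in `C[C@H:6]1[CH:4]=[C:3](c2ccc(C#N)cc2)[CH2:9][S:8]1(=O)=O>>C/[CH:6]=[CH:4]/[C:3](c1ccc(C#N)cc1)=[CH2:9].O=[S:8]=O`, and what should I allow for on its barrier?

As drawn, from left to right, this step is a cheletropic loss of sulfur dioxide from a 3-sulfolene to a diene.

Let us take the bonds slowly, one kind at a time. Two bonds break, C6-S8 and C9-S8, and both of them end on the same sulfur, S8. Three carbon-carbon bonds change their order. C6-C4 rises to a double bond. C3-C9 rises to a double bond. C4-C3 drops to a single bond. No bond forms between atoms that were apart in the reactant: C6, C4, C3 and C9 make up one unbroken chain on both sides of the arrow.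

Now look at what carries those bonds. The reactant is a five-membered ring of S8, C6, C4, C3 and C9, closed by S8, which binds both C6 and C9. S8 is a sulfone sulfur with two doubly bonded oxygens, and no bond to oxygen stands among the changes. C6 is a drawn stereocentre with a methyl group and one hydrogen. C4 has one hydrogen. C3 carries a phenyl ring with a cyano group at its para position. C9 is a methylene carbon with two hydrogens.

Two molecules stand on the right. One is sulfur dioxide, which is S8 with its two oxygens. The other is an open-chain diene, with new double bonds at C6-C4 and C3-C9. C6 is now an alkene carbon, its stereocentre gone, and its methyl group is drawn trans to C3 across C6-C4. C9 is now a terminal methylene end.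

Both barriers are electronic energies in the gas phase, counted from the reactant at its lowest located minimum, on geometries from B3LYP-D3(BJ)/def2-SVP.

This step's barrier is 30.3 kcal/mol at M06-2X/def2-TZVP and 32.1 kcal/mol at ωB97M-V/def2-TZVP: it moves by +1.8 kcal/mol.

Among the 477 steps of its class computed alike the median move is +2.1 kcal/mol; between +1.7 kcal/mol and +2.7 kcal/mol lie eight of ten: this step lies inside that span.

What to allow for on a next step of this class computed alike: 0.6 kcal/mol around the barrier at M06-2X/def2-TZVP with the class's median added, as in eight of ten or more of these steps.

This step's own sum, 32.4 kcal/mol, misses its barrier at ωB97M-V/def2-TZVP by 0.3 kcal/mol: within the allowance.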